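Take `C/[N:4]=[CH:2]\C.C[CH2:5][CH2:3][NH2:8]>>[NH:8]=[CH2:3].C[NH:4][CH:2](C)[CH2:5]C`: the bonds to make are C5-C2 and H8-N4, and the bonds to break are C3-C5 and N8-H8. By its class are meant the steps of two public data sets, computed anew, that share its pattern of bonds formed, broken and changed in order between the same elements.

The imine `C/[CH:2]=[N:4]\C` carries a double bond between C2 and N4. C2 bears a methyl group and one hydrogen, and N4 bears a methyl group. The amine `C[CH2:5][CH2:3][NH2:8]` is propylamine, a straight chain of three carbons that ends in an amino group at N8. N8 bears two hydrogens, and H8 is one of them. C3 is the methylene carbon joined to N8, and C5 is the neighbouring methylene carbon, which bears the terminal methyl group. C3-C5 is a plain carbon-carbon single bond inside the chain.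

In this one step the chain is cut between C3 and C5. C5 becomes attached to the imine carbon C2, and H8 passes from N8 to N4. C3-N8 rises to a double bond, and C2-N4 drops to a single bond. At the saddle point the reacting atoms form a ring of six atoms: H8, N4, C2, C5, C3 and N8.

One product, `[CH2:3]=[NH:8]`, is methanimine: C3 now bears two hydrogens and a double bond to N8, and N8 bears one hydrogen. The other product, `C[CH2:5][CH:2](C)[NH:4]C`, is a secondary amine: C2 now carries an ethyl group through C5, along with its methyl group and hydrogen, and N4 now bears the former H8 along with its methyl group.

Geometries from B3LYP-D3(BJ)/def2-SVP; on them electronic energies in the gas phase, barriers from the separated molecules. Between B3LYP/def2-SVP and B3LYP-D3(BJ)/def2-SVP this step's barrier moves by -7.6 kcal/mol: from 73.5 kcal/mol to 65.9 kcal/mol. For that change the class's median is -7.2 kcal/mol over 88 steps computed alike; eight of ten lie between -8.4 kcal/mol and -5.7 kcal/mol; this step lies inside that span. Add the class's median to a barrier at B3LYP/def2-SVP: in eight of ten or more of these steps the sum lay within 1.5 kcal/mol of the barrier at B3LYP-D3(BJ)/def2-SVP; on a next step of the class allow for as much. On this step itself 73.5 kcal/mol with the median added gives 66.3 kcal/mol, 0.4 kcal/mol from the 65.9 kcal/mol at B3LYP-D3(BJ)/def2-SVP: within that allowance; with nothing added the two barriers lie 7.6 kcal/mol apart; this step is itself among the 88 steps counted.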